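Student: Which bonds change in this step, and what does its barrier come to in two kinds of calculation?

Tutor: Start with the groups that sit on the reacting atoms, as drawn here: `C/[N:4]=[C:8](\C)N[NH:6][C:7]#N>>C[N:4]([C:7]#N)[C:8]1(C)N[NH:6]1`. The steps of its class are taken from two public data sets and computed anew: those in which the same pattern of bonds between the same elements forms, breaks and changes in order. In the reactant, N4 carries a methyl group and is joined to C8 by a double bond. C8 carries another methyl group, and its remaining neighbour is a nitrogen with one hydrogen. That nitrogen is bonded to N6, which also bears one hydrogen, so a chain of two nitrogens links C8 to the cyano group. The cyano group is attached to N6 through its carbon, C7. The reacting atoms are N4, C8, N6 and C7. The nitrogen of the cyano group and the two methyl groups lie outside the bond changes, and neither structure carries a formal charge.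

Now read across the arrow. The bond N6-C7 breaks, and N4-C7 forms, so the cyano group passes from N6 to N4. N6-C8 forms, and C8-N4 drops to a single bond. N6 bears its hydrogen on both sides of the arrow, and the triple bond of the cyano group stands in both structures.

What is new in the product is a three-membered ring made of C8, N6 and the neighbouring nitrogen, each nitrogen of the ring with its hydrogen. Outside this ring, C8 bears its methyl group and N4, and N4 now bears a methyl group and a cyano group. At the saddle point the reacting atoms N4, C8, N6 and C7 form a ring of four atoms.

Gas phase, electronic energies, barriers from the minimum at the reactant end of the path; the geometries come from B3LYP-D3(BJ)/def2-SVP. At B3LYP/def2-SVP this step's barrier is 72.6 kcal/mol, at B3LYP-D3(BJ)/def2-SVP 71.5 kcal/mol: a move by -1.1 kcal/mol. Among the 101 steps of its class computed alike the median move is -0.6 kcal/mol; between -1.7 kcal/mol and +0.2 kcal/mol lie eight of ten: this step lies inside that span. A next step of this class computed alike: its barrier at B3LYP/def2-SVP plus the class's median, give or take 1.1 kcal/mol, is what to expect at B3LYP-D3(BJ)/def2-SVP: it held in eight of ten or more of these steps. For this step the sum is 72.0 kcal/mol and the barrier at B3LYP-D3(BJ)/def2-SVP 71.5 kcal/mol: 0.5 kcal/mol apart, within the allowance; with nothing added the two barriers lie 1.1 kcal/mol apart; this step is itself among the 101 steps counted.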